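In the diene `[CH2:9]=[CH:6][C:1](=[CH2:5])C` a methyl group sits on C1, an inner carbon of the four-carbon chain whose methylene ends are C5 and C9. In the quinone `O=C1[CH:2]=[CH:8]C(=O)C(Cl)=C1` the reacting pair C2 and C8 carries hydrogen only, and each of these carbons is bonded to a carbonyl carbon; the chlorine stands on the other ring double bond. As drawn, C9-C2 forms and C5-C8 forms, C6-C1 rises to a double bond, and C9-C6, C1-C5 and C2-C8 each drop to a single bond. The product `CC1=CC[C@@H]2C(=O)C=C(Cl)C(=O)[C@@H]2C1` holds two fused six-membered rings. The approach treated is the exo one, and the reacting atoms form a ring of six atoms at the saddle point.

From the structures alone, the forecaster reasoned that the two carbonyl groups and the remote chlorine make the quinone a very electron-poor partner. It reasoned that the methyl group feeds electron density into the diene. The forecaster thought that the exo arrangement gives up a stabilising contact with the carbonyl groups, so the barrier should lie somewhat above that of a well-matched pair. For the reaction energy, the forecaster argued that two pi bonds are traded for two sigma bonds, and it thought that the loss of the quinone's extended conjugation would trim the gain.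

A convention for the energies comes before any value: barriers are counted from the separated molecules; unless something else is named they are given in electronic energy, in the gas phase, at ωB97M-V/def2-TZVP//B3LYP-D3(BJ)/def2-SVP. For this saddle point the calculation gives a 15.8 kcal/mol barrier in electronic energy above the separated molecules at ωB97M-V/def2-TZVP//B3LYP-D3(BJ)/def2-SVP in the gas phase. On the height of the step, the blind forecast of 17.0 kcal/mol for the barrier in electronic energy above the separated molecules at ωB97M-V/def2-TZVP//B3LYP-D3(BJ)/def2-SVP in the gas phase lies 1.2 kcal/mol over the calculated value and counts as a hit. The blind forecast of -33.0 kcal/mol for the reaction energy in electronic energy between the separate, relaxed molecules of the two sides at ωB97M-V/def2-TZVP//B3LYP-D3(BJ)/def2-SVP in the gas phase lies 12.8 kcal/mol over the calculated value.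

The same saddle point can be quoted in other kinds of energy. With vibrations included, going from electronic energy to electronic energy with zero-point energy at B3LYP-D3(BJ)/def2-SVP in the gas phase raises the barrier, counted from the separated molecules, by 1.3 kcal/mol. One step further, going from electronic energy to enthalpy at B3LYP-D3(BJ)/def2-SVP in the gas phase moves the barrier, counted from the separated molecules, by 0.8 kcal/mol, which counts as about the same. The free energy of activation is the free energy of the saddle point minus that of the starting molecules, with thermal and entropic terms included at a stated temperature and standard state. In its harmonic form the computed value is a 29.8 kcal/mol barrier in free energy (harmonic, 1 atm) above the separated molecules at ωB97M-V/def2-TZVP//B3LYP-D3(BJ)/def2-SVP in the gas phase. Treating the low modes differently leads to a 30.8 kcal/mol barrier in free energy (low modes after Grimme, 1 atm) above the separated molecules at ωB97M-V/def2-TZVP//B3LYP-D3(BJ)/def2-SVP in the gas phase. Changing the standard state as well leaves a 28.9 kcal/mol barrier in free energy (low modes after Grimme, 1 M) above the separated molecules at ωB97M-V/def2-TZVP//B3LYP-D3(BJ)/def2-SVP in the gas phase.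

The level of theory is the remaining variable: on the geometries optimised at B3LYP-D3(BJ)/def2-SVP, the saddle point's and those of the minima on both sides, the barrier in electronic energy above the separated molecules in the gas phase comes to 9.1 kcal/mol at B3LYP-D3(BJ)/def2-SVP, 12.9 kcal/mol at M06-2X/6-311+G(d,p), 7.0 kcal/mol at PBE0-D3(BJ)/def2-SVP, 9.4 kcal/mol at PBE0-D3(BJ)/def2-TZVP and 15.8 kcal/mol at ωB97M-V/def2-TZVP. Against the geometry's own level, set against B3LYP-D3(BJ)/def2-SVP, M06-2X/6-311+G(d,p)//B3LYP-D3(BJ)/def2-SVP raises the barrier, counted from the separated molecules, by 3.8 kcal/mol, both in electronic energy in the gas phase. With the other functional in the small basis, set against B3LYP-D3(BJ)/def2-SVP, PBE0-D3(BJ)/def2-SVP//B3LYP-D3(BJ)/def2-SVP lowers the barrier, counted from the separated molecules, by 2.1 kcal/mol, both in electronic energy in the gas phase. In the triple-zeta basis, set against B3LYP-D3(BJ)/def2-SVP, PBE0-D3(BJ)/def2-TZVP//B3LYP-D3(BJ)/def2-SVP moves the barrier, counted from the separated molecules, by 0.3 kcal/mol, which counts as about the same, both in electronic energy in the gas phase.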